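How much does the barrier of this boron step depend on the kind of calculation, and what allowance do I carry to a next step like it?

Let us take it patiently and start with what stands at the reacting atoms in `CC[C:2]1=[CH:5][CH:9]=[CH:1][C@@H:8]1[B:6](C)C>>CC[C@@:2]1([B:6](C)C)[CH:5]=[CH:9][CH:1]=[CH:8]1`. C8 carries the boron atom B6 and one hydrogen, and B6 carries two methyl groups. C2, the ring neighbour of C8, carries an ethyl group. In the reactant, `CC[C:2]1=[CH:5][CH:9]=[CH:1][C@@H:8]1[B:6](C)C`, five carbons make up the ring: C2, C5, C9, C1 and C8. Two double bonds are drawn in that ring, C2-C5 and C9-C1, with the single bond C5-C9 between them. C5, C9 and C1 each carry one hydrogen, on both sides of the arrow.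

As drawn, from left to right, this step is a [1,5]-sigmatropic shift of a boryl group around a cyclopentadiene ring.

Now follow the bonds one at a time. The bond B6-C8 breaks and the new bond B6-C2 forms, so the boron passes from one ring carbon to its neighbour. The ring's double bonds change places as well. C2-C5 drops to a single bond, and so does C9-C1. C5-C9 rises to a double bond, and so does C8-C1. Boron has three neighbours on each side of the arrow: its two methyl carbons and one ring carbon. C2 goes from three bonded neighbours to four, and C8 goes from four to three.

What is new in the product, `CC[C:2]1([B:6](C)C)[CH:5]=[CH:9][CH:1]=[CH:8]1`, is C2 bearing the ethyl group and the boron at once, while C8 keeps its hydrogen and is now a doubly bonded ring carbon.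

Electronic energies in the gas phase, barriers from the reactant at its lowest located minimum; both levels on geometries from B3LYP-D3(BJ)/def2-SVP.

+0.5 kcal/mol: by so much this step's barrier moves from M06-2X/def2-TZVP, 6.1 kcal/mol, to ωB97M-V/def2-TZVP, 6.6 kcal/mol.

Over 44 steps of the class, computed alike, that change has a median of +0.6 kcal/mol; its middle eight tenths run from 0.0 kcal/mol to +0.9 kcal/mol: this step lies inside that span.

A next step of this class computed alike: its barrier at M06-2X/def2-TZVP plus the class's median, give or take 0.6 kcal/mol, is what to expect at ωB97M-V/def2-TZVP: it held in eight of ten or more of these steps.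

For this step too the sum came within the allowance: 6.7 kcal/mol, 0.1 kcal/mol from its barrier at ωB97M-V/def2-TZVP; taken as it is, the barrier at M06-2X/def2-TZVP misses that at ωB97M-V/def2-TZVP by 0.5 kcal/mol; this step is one of the 44 steps counted.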